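The bonds to be made and broken in this step carry the atom labels of `NC1[CH2:3][CH:1]1[OH:2].[H]/[N:5]=[CH:6]/C>>C[CH:6]([NH2:5])[CH2:3]C(N)[CH:1]=[O:2]`. The steps of its class are taken from two public data sets and computed anew: those in which the same pattern of bonds between the same elements forms, breaks and changes in order. Two bonds form, C6-C3 and N5-H2, and two break, C3-C1 and O2-H2. Two further bonds change in order: C1-O2 rises to a double bond, and C6-N5 drops to a single bond. One reactant, `NC1[CH2:3][CH:1]1[OH:2]`, is a cyclopropane, a ring of three carbon atoms: C1, C3 and one unlabelled carbon. C1 carries one hydrogen and a hydroxyl group, whose oxygen is O2 and whose hydrogen is H2. C3 is the methylene carbon of the ring. The unlabelled ring carbon carries an amino group and one hydrogen, and it is bonded to both C1 and C3. The other reactant, `[H]/[N:5]=[CH:6]/C`, is ethanimine. Its carbon C6 carries a methyl group and one hydrogen and is doubly bonded to the nitrogen N5, which carries one hydrogen. The reacting atoms of the two molecules are therefore C3, C1 and O2 with H2 on one side, and C6 and N5 on the other. At the saddle point these atoms form a ring of six atoms, in the sequence C3, C1, O2, H2, N5, C6. In the product, C3-C1 is lost, so the three-membered ring is open. The product, `C[CH:6]([NH2:5])[CH2:3]C(N)[CH:1]=[O:2]`, is an open chain of five carbon atoms. C1 is now the carbon of an aldehyde group, N5 is an amino group that holds the former H2, and C3 is a methylene carbon linking C6 to the carbon that carries the original amino group. The geometries come from B3LYP-D3(BJ)/def2-SVP; the barriers, electronic energies in the gas phase, count from the separated molecules. Between M06-2X/def2-TZVP and ωB97M-V/def2-TZVP this step's barrier moves by -0.6 kcal/mol: from 36.2 kcal/mol to 35.6 kcal/mol. Eight of ten of the 130 steps of its class computed alike show a move between -0.6 kcal/mol and +1.4 kcal/mol, with a median of +0.6 kcal/mol: this step lies at the lower edge of that span. In eight of ten or more of these steps the class's median, added to the barrier at M06-2X/def2-TZVP, gave the barrier at ωB97M-V/def2-TZVP to within 1.2 kcal/mol: on a next step of the class computed alike allow for that much. On this step itself 36.2 kcal/mol with the median added gives 36.8 kcal/mol, 1.2 kcal/mol from the 35.6 kcal/mol at ωB97M-V/def2-TZVP: within that allowance; without the median added the miss is 0.6 kcal/mol; this step is one of the 130 steps counted.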